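The case is best approached through the drawing. The reactant, `CO[C:8]1=[N:6][C@H:9](c2cccc(F)c2)[CH2:4]1`, contains a ring of four atoms, three of them carbon and one nitrogen. C8 carries a methoxy group and is double-bonded to N6. N6 has no substituent of its own; its other neighbour in the ring is C9. C9 bears a hydrogen and a fluorophenyl ring, with the fluorine meta to the point of attachment, and it is drawn as a stereocentre. C4 is a methylene group bonded to both C9 and C8. The whole change, with the reacting atoms labelled, is `CO[C:8]1=[N:6][C@H:9](c2cccc(F)c2)[CH2:4]1>>CO[C:8](/[N:6]=[CH:9]/c1cccc(F)c1)=[CH2:4]`. As drawn, from left to right, this step is a four-electron ring opening of a 1-azetine.

Reading the two sides against each other gives the list of bonds that change. C4-C9 breaks, and with it the four-membered ring is lost. C4-C8 rises to a double bond. N6-C9 rises to a double bond. C8-N6 drops to a single bond. The methoxy group stays on C8 and the fluorophenyl ring stays on C9, so neither substituent is among the bonds that change. In the product, `[CH2:4]=[C:8](/[N:6]=[CH:9]/c1cccc(F)c1)OC`, C4 is a terminal methylene, and N6 links C8 to C9 in an open chain. What the drawing leaves open is how high the path climbs, where its summit lies and how the breaking ring bond behaves on the way there.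

Two conventions apply to what comes next. By bond order is meant the Wiberg bond order in the IAO basis, by charge the IAO charge. Barriers are counted from the minimum at the reactant end of the path; unless something else is named they are given in electronic energy, in the gas phase, at B3LYP-D3(BJ)/def2-SVP.

The bond to look at is C4-C9, the ring bond between the methylene carbon and the carbon that bears the fluorophenyl ring. In the calculation, 26% into the stretch of the path in which the bonds change, the electronic energy at B3LYP-D3(BJ)/def2-SVP in the gas phase stands at 25.5 kcal/mol above the minimum at the reactant end of the path; C4-C9 is 2.01 Å long (bond order 0.73). Where on this stretch does the transition state lie? The transition state comes at 41% of the stretch of the path in which the bonds change, and judged by how far the bond changes have come, the transition state is central. How high is that summit? The climb comes out in the calculation as a 29.0 kcal/mol barrier in electronic energy above the minimum at the reactant end of the path at B3LYP-D3(BJ)/def2-SVP in the gas phase. Beside it stands a 34.2 kcal/mol barrier in electronic energy above the minimum at the reactant end of the path at ωB97M-V/def2-TZVP//B3LYP-D3(BJ)/def2-SVP in the gas phase. Where does the breaking bond pass the midpoint of its change? C4-C9 reaches half of its change at 42% of the stretch of the path in which the bonds change. In how many stages does the path run? The path has a single stage.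

The atoms to return to are C4 and C9. On the computed path, 76% into the stretch of the path in which the bonds change, the electronic energy at B3LYP-D3(BJ)/def2-SVP in the gas phase stands at 18.5 kcal/mol above the minimum at the reactant end of the path; C4-C9 is 2.47 Å long (bond order 0.18). At 76% of that stretch the path is not yet at its end: the energy there lies 19.9 kcal/mol above the minimum at the product end of the path. For the step as a whole the calculation finds a reaction energy in electronic energy between the minima at the two ends of the path at B3LYP-D3(BJ)/def2-SVP in the gas phase that comes to -1.4 kcal/mol. With the geometries unchanged, a better level, ωB97M-V/def2-TZVP, gives this step a reaction energy of +5.3 kcal/mol. In electronic energy the path therefore ends above its start, not below. A path's ends need not be the lowest conformers: between the lowest located minima of the two sides, ωB97M-V/def2-TZVP gives an electronic reaction energy of +1.5 kcal/mol.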